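The forecaster could see the structures of this step, the list of bonds that change, the level and the medium, and it could see no number of the calculation. The step as drawn is `C[CH2:9][C:4](N)(N)[NH:6][NH:1]N>>N/[N:1]=[NH+:6]/[C-:4](N)N.C[CH3:9]`. In the reactant, C4 carries two amino groups, an ethyl group attached through C9, and N6. N6 is bonded to N1, which bears H1 and a further amino group. Two bonds break, C4-C9 and N1-H1, and one forms, C9-H1, so H1 ends on C9 and the ethyl group leaves as ethane. The remaining fragment is drawn with a negative formal charge on C4 and a positive one on N6, which is doubly bonded to N1.

The forecaster reasoned that H1 would have to cross a tight cyclic array of atoms with poor alignment of the breaking and forming bonds. It expected C9 to leave with the electron pair of C4-C9 as a carbanion-like unit that nothing nearby would stabilise. The forecaster thought N1 a weak acid. It argued, mistakenly, that the charges on the product fragment would have no delocalisation to make them cheap; the fragment is in fact an azomethine imine, whose negative charge is shared between C4 and N1. The forecaster concluded that the step should be strongly uphill. From such a step the forecaster inferred a late transition state, with C4-C9 largely broken and N1-H1 well stretched. It expected N1-H1 to be somewhat longer than the forming C9-H1 at that point. The forecaster expected the barrier to stand above what the endothermicity alone would demand, because of the tight hydrogen transfer through a carbanion-like carbon.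

Now the calculation. Unless something else is named, an energy here is an electronic energy at ωB97M-V/def2-TZVP on geometries from B3LYP-D3(BJ)/def2-SVP in the gas phase, and a barrier is counted from the minimum at the reactant end of the path. On the computed route, the path has a single stage. The climb along it comes out as a barrier of 58.0 kcal/mol in electronic energy above the minimum at the reactant end of the path at ωB97M-V/def2-TZVP//B3LYP-D3(BJ)/def2-SVP in the gas phase. The blind forecast of 62.0 kcal/mol for the barrier in electronic energy above the minimum at the reactant end of the path at ωB97M-V/def2-TZVP//B3LYP-D3(BJ)/def2-SVP in the gas phase was 4.0 kcal/mol too high.

Next, the geometry of the departing hydrogen. Along the path, the optimised structures have N1-H1 at 1.02 Å at the reactant end of the path and N1-H1 at 1.16 Å at the transition state. The forecast of 1.36 Å for N1-H1 was 0.20 Å too long. For the new bond to H1, the calculation ends on C9-H1 at 1.10 Å at the product end of the path and passes through C9-H1 at 1.58 Å at the transition state. The forecast of 1.32 Å for C9-H1 was 0.26 Å too short. The carbon-carbon bond at C4 has C4-C9 at 1.55 Å at the reactant end of the path and then C4-C9 at 2.50 Å at the transition state.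

Distances alone leave open how far each bond has changed, and bond orders speak to that. By bond order is meant the Wiberg bond order in the IAO basis, by charge the IAO charge, at B3LYP-D3(BJ)/def2-SVP. The three bonds that form or break show a C4-C9 bond order of 0.28 at the transition state, an N1-H1 bond order of 0.61 and a C9-H1 bond order of 0.32. The link between C4 and N6 shows a C4-N6 bond order of 1.24. How far has each bond come? C4-C9 has covered 71% of the way to its product bond order, and C9-H1 has covered 34% of the way to its product bond order. N1-H1 has covered 33% of the way to its product bond order. The three forming and breaking bonds have made 46% of their change in bond order on average, and the structure has a synchronicity of 0.73 at the transition state. The blind forecast that the transition state would be late does not hold: this is a central transition state.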